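Let us put the structures on the board and begin where the forecaster began. The forecaster pictured a four-centre fragmentation. It reasoned that such a transfer should be costly, because the migrating nitrogen would have to reach the cyano carbon at a poor angle and because two strong bonds would have to be stretched at once. The forecaster thought the lone pair of the amino nitrogen could ease this somewhat by attacking the cyano carbon. It reasoned that the amino and methyl groups on the quaternary carbon should support the developing cumulated product. The forecaster judged that turning one molecule into two would give no strong gain in electronic energy, so it expected a central transition state. Both breaking bonds should then be stretched beyond their normal lengths but not severed, and the forecaster expected the carbon-carbon one to be the longer of the two. From the cost and the helps it guessed a barrier.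

Now we read the drawing ourselves. The reactant is `[H]/N=[C:7](/[NH2:5])[C:2](C)(N)[C:4]#N`. In it C7 carries the amino nitrogen N5 and is bonded to C2, and C2 carries the cyano carbon C4. The products are `C[C:2](N)=[C:7]=N` and `N#[C:4][NH2:5]`. Between the two pictures N5-C4 forms, C2-C4 breaks and C7-N5 breaks. The C2-C7 bond, drawn single in the reactant, rises to a double bond in the product. At the transition state the reacting atoms C2, C7, N5 and C4 form a ring of four atoms.

The RGD1 data set reports no path followed from this saddle point at a DFT level; it assigned the saddle point to this reaction with a trained classifier. The saddle point and the energies are the set's: electronic energies at B3LYP-D3/TZVP in the gas phase, each side as the set optimised it, each molecule on its own. Ours, at B3LYP-D3(BJ)/def2-SVP on the set's geometries, are the bond orders (Wiberg, IAO basis) and the IAO charges.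

We go round the ring bond by bond. For the carbon-carbon bond the optimised saddle point has C2-C4 measuring 2.17 Å at the transition state, and the forecast of 2.05 Å for C2-C4 was 0.12 Å too short, which counts as a hit. Opposite it in the ring is the bond from the amidine carbon to the amino nitrogen, where we find C7-N5 measuring 1.55 Å. On that length, the forecast of 1.90 Å for C7-N5 was 0.35 Å too long. The new bond closes the ring with N5-C4 measuring 1.47 Å.

How much bonding do these distances carry? The bond orders say that the bond order of C2-C4 at the transition state, 0.30, is smaller than that of C7-N5, 0.79. The forming bond shows an N5-C4 bond order of 0.89 at the transition state, and across the ring we have a C2-C7 bond order of 1.19.

Then we ask what share of its change each bond has made. N5-C4 has made 73% of its change in bond order, and C2-C4 has made 71% of its change in bond order. For the third bond, C7-N5 has made 27% of its change in bond order. Side by side, at the transition state, N5-C4 and C2-C4 are about equally far along, and C2-C4 is further along than C7-N5 at the transition state. This unevenness is expressed as a synchronicity of 0.73 at the transition state. Over the whole set, the three forming and breaking bonds have made 57% of their change in bond order on average at the transition state. As to where the saddle point sits between the two sides, the blind forecast that the transition state would be central holds: the transition state is central.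

That leaves the energies. For the step as written the data set has a 37.0 kcal/mol reaction energy. The way back comes with a reverse barrier of 44.6 kcal/mol above the separate products. In the forward direction the calculation gives an 81.6 kcal/mol barrier above the reactant, and the blind forecast of 42.0 kcal/mol for the barrier was 39.6 kcal/mol too low.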